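The reactant `C=[C:8]=[CH:3]C/[C:7](C)=[CH:4]/O` carries two unsaturated units on one short chain. One is an allene, with C8 as its central carbon and C3 as the inner terminal carbon, which bears one hydrogen. The other is an enol: C4 carries the hydroxyl group and a hydrogen, and C7 carries a methyl group. A single methylene group links C3 to C7. With labels the reactant is `C=[C:8]=[CH:3]C/[C:7](C)=[CH:4]/O` and the product is `C=[C:8]1[CH:3]2C[C:7]2(C)[CH:4]1O`. Two bonds form. C7-C3 closes a three-membered ring through the methylene bridge, and C4-C8 is the other new bond. In the product C3, C7, C4 and C8 make up a four-membered ring that shares the C7-C3 edge with the three-membered one, while the outer methylene end of the allene stays as a double bond outside the ring. C7-C4 drops to a single bond, and C3-C8 drops to a single bond as well.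

From the structures one would expect a demanding closure. The forecaster reasoned that two small fused rings have to be built at once and that a four-centre union of two double bonds should be electronically disfavoured, so it expected a height above that of common pericyclic steps. On the sequence, the forecaster argued that joining C4 to C8 would be an easy closure through the methylene bridge and would leave an allyl-type centre at C3 and a tertiary centre at C7. The forecaster thought, probably mistakenly, that the hydroxyl group would push electron density toward the central allene carbon; in an enol that push goes to the far carbon, here C7, rather than to C4, the one that joins C8. Closing C7-C3 at the outset should, in the forecaster's view, leave a poorly stabilised vinyl-type centre on C8. It reasoned that C7-C3 would close only beyond the saddle point, so that the path would run in two stages through one saddle. The forecaster judged that the ring-building cost and open-shell-like character would put the transition state midway.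

Two conventions are needed to follow the path: the level is B3LYP-D3(BJ)/def2-SVP in the gas phase and the energies are given in electronic energy, unless something else is named; a barrier is counted from the minimum at the reactant end of the path, and the bond orders are of Wiberg's kind, in the IAO basis. What matters at the start of the stretch is how the two pairs of carbon atoms stand: at 2% of the stretch of the path in which the bonds change the electronic energy at B3LYP-D3(BJ)/def2-SVP in the gas phase is 22.4 kcal/mol above the minimum at the reactant end of the path, with C7-C3 at 2.32 Å (bond order 0.03), C4-C8 at 2.34 Å (0.09).

The next thing to ask is where the top of the profile lies and how high it is. According to the calculation, the transition state lies at 35% of the stretch of the path in which the bonds change. The climb to that point comes out as a barrier of 38.1 kcal/mol in electronic energy above the minimum at the reactant end of the path at B3LYP-D3(BJ)/def2-SVP in the gas phase. A single-point energy on the same geometry gives a barrier of 41.1 kcal/mol in electronic energy above the minimum at the reactant end of the path at ωB97M-V/def2-TZVP//B3LYP-D3(BJ)/def2-SVP in the gas phase. On the height, the blind forecast of 40.0 kcal/mol for the barrier in electronic energy above the minimum at the reactant end of the path at B3LYP-D3(BJ)/def2-SVP in the gas phase came out 1.9 kcal/mol too high, which counts as a hit.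

How do the two new bonds compare at the saddle point? There, at the transition state, C7-C3 is less advanced than C4-C8. Over the whole stretch, C4-C8 reaches half of its change at 32% of the stretch of the path in which the bonds change, and C7-C3 reaches half of its change at 55% of that stretch. The blind forecast that C4-C8 would change before C7-C3 along the path holds: along the path C7-C3 lags behind C4-C8.

Toward the product end the distance to watch is the one between the two carbon atoms that flank the methylene bridge: at 76% of the stretch of the path in which the bonds change the electronic energy at B3LYP-D3(BJ)/def2-SVP in the gas phase is 22.6 kcal/mol above the minimum at the reactant end of the path, with C7-C3 at 1.91 Å (bond order 0.64), C4-C8 at 1.53 Å (0.95).

As to the location of the saddle point among the bond changes, the blind forecast that the transition state would be central holds: judged by how far the bond changes have come, the transition state is central. Concerning the form of the path, the forecast that the path would run in two stages does not hold: along the path the bonds change in one stage.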